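Start with the bonds: in `COC(=O)[C:7](C#N)=[N+:8]=[N-:5].CC[C:9](C)=[S:1]>>CC[C@:9]1(C)[N:5]=[N:8][C@:7](C#N)(C(=O)OC)[S:1]1` you have to make C7-S1 and N5-C9, while C7-N8 and S1-C9 each drop to a single bond, with nothing broken outright. As drawn, from left to right, this step is a 1,3-dipolar cycloaddition of a diazo compound to a thiocarbonyl group. What is the molecule on the left? It is a diazo compound, and its carbon C7 carries a cyano group and a methyl ester group. Its diazo unit runs from C7 to N8, which bears a formal positive charge, and on to the terminal N5, which bears a formal negative charge. And its partner? That is a thioketone, in which C9 carries a methyl group and an ethyl group and is doubly bonded to S1. Now the right-hand side, where you have one molecule. It is a five-membered ring, with S1 joined to both C7 and C9 and a double bond between N5 and N8. The formal charges on N8 and N5 are gone. C7 has four groups on it: S1, N8, the cyano group and the ester group. C9 has S1, N5, the methyl group and the ethyl group. Both ring carbons are drawn as stereocentres with a set configuration. By reaction energy is meant the difference between the separate, relaxed molecules of the two sides; the energies are electronic, in the gas phase; the geometries come from B3LYP-D3(BJ)/def2-SVP and stay the same at both levels. From B3LYP-D3(BJ)/def2-SVP to ωB97M-V/def2-TZVP this step's reaction energy goes from -18.3 kcal/mol to -22.7 kcal/mol: the reaction energy shifts by -4.4 kcal/mol. Over 71 counted steps of this class, the median shift is -5.2 kcal/mol, with eight of ten between -6.2 kcal/mol and -4.2 kcal/mol; among those counted, this step lies inside that span. As to a further step of the class, the class's rule gives that step's reaction energy at ωB97M-V/def2-TZVP as the one at B3LYP-D3(BJ)/def2-SVP less 5.2 kcal/mol; 1.0 kcal/mol is the margin (how far that span reaches from its median); it is the shift's spread that the margin measures: how near either level comes to the true value is another matter. For this step the rule yields -18.3 kcal/mol less 5.2 kcal/mol, that is -23.5 kcal/mol, against -22.7 kcal/mol at ωB97M-V/def2-TZVP; the two values lie 0.8 kcal/mol apart, inside the margin.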